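At the reactant end of the path sits `C[C:3]1([CH3:2])CO[CH:5]=[N:9]1`, a five-membered ring that holds one oxygen and one nitrogen. C3 is a ring carbon bearing two methyl groups, and one of them is C2. N9 is bonded to C3 by a single bond and to C5 by a double bond. C5 carries one hydrogen and is also tied to the ring oxygen. The product is `C[C:3]1=[N:9][C@@H:5]([CH3:2])OC1`. The same ring is still there, but the methyl carbon C2 now stands on C5, and the double bond to nitrogen has moved to the other side of N9.

Reading the two drawings against each other gives the list of changes. C3-C2 breaks. C2-C5 forms. C3-N9 rises to a double bond, and C5-N9 drops to a single bond. The atoms C2, C3, N9 and C5 make up a ring of four atoms at the transition state, with the methyl carbon passing across the nitrogen from one ring carbon to the other.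

Three things are open for a chemist who wants to know what this methyl shift looks like. Where on the path does the transition state lie? How do the bond being given up and the bond being made stand relative to each other at that point? How high is the climb?

Two conventions come in ahead of the numbers. On energies, barriers are counted from the minimum at the reactant end of the path; unless something else is named they are given in electronic energy, in the gas phase, at B3LYP-D3(BJ)/def2-SVP. On bonding, the bond orders are of Wiberg's kind, in the IAO basis and the charges are IAO charges.

Now walk along the path and watch the methyl carbon, with its distance to C3 on one side and to C5 on the other. The calculation gives a point on the way up: 49% into the stretch of the path in which the bonds change, the electronic energy at B3LYP-D3(BJ)/def2-SVP in the gas phase stands at 105.3 kcal/mol above the minimum at the reactant end of the path; C2-C5 is 2.38 Å long (bond order 0.05), C3-C2 is 2.32 Å long (0.61).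

The next thing to look for is the top itself. According to the calculation, the transition state lies at 58% of the stretch of the path in which the bonds change, and judged by how far the bond changes have come, the transition state is central. For the two bonds to the methyl carbon at that spot, the calculation finds that C3-C2 is further along than C2-C5 at the transition state. As to whether the changes come in separate episodes, along the path the bonds change in one stage.

Beyond the top, look again at the same two distances and at what holds the methyl carbon now. The calculation places a point there: 74% into the stretch of the path in which the bonds change, the electronic energy at B3LYP-D3(BJ)/def2-SVP in the gas phase stands at 95.5 kcal/mol above the minimum at the reactant end of the path; C2-C5 is 2.15 Å long (bond order 0.77), C3-C2 is 2.49 Å long (0.02).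

That leaves the height of the climb. For the path itself the calculation gives a barrier of 112.7 kcal/mol in electronic energy above the minimum at the reactant end of the path at B3LYP-D3(BJ)/def2-SVP in the gas phase. A second energy evaluation on the same geometries gives a barrier of 113.6 kcal/mol in electronic energy above the minimum at the reactant end of the path at ωB97M-V/def2-TZVP//B3LYP-D3(BJ)/def2-SVP in the gas phase.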